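Reading `C[Si:5](C)(C)[CH2:7][C:8](CC1CC1)=[O:3]>>C[Si:5](C)(C)[O:3][C:8](CC1CC1)=[CH2:7]` from left to right, Si5-O3 has to be made and Si5-C7 has to be broken. The step drawn here, read from left to right, is a 1,3-shift of a silyl group from carbon to oxygen.

The starting material is a ketone with a different group on each side of its carbonyl carbon, C8. O3 is the carbonyl oxygen, double-bonded to C8 and bonded to nothing else. On one side C8 carries C7, a methylene carbon, and C7 in turn carries the silicon, Si5. Si5 bears three methyl groups, which makes it a trimethylsilyl group, and its fourth bond goes to C7. On the other side C8 carries a further methylene carbon, and that carbon carries a cyclopropyl ring, a ring of three carbons. This side chain has no labelled atom, none of its bonds is among those that change, and it stands as drawn on both sides of the arrow. The three methyl groups on Si5 also stay in place. The four reacting atoms form a chain in the order Si5, C7, C8, O3, with silicon at one end and oxygen at the other. No atom in either structure has a formal charge, and no atom is added or lost, so the two molecules are isomers.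

The product is a silyl enol ether. Si5-O3 is the new bond, and O3 now bears Si5 and C8. C8-O3 drops to a single bond. C7-C8 rises to a double bond, and C7 is now a methylene end that bears two hydrogens and C8.

Barriers from the reactant at its lowest located minimum, in electronic energy, in the gas phase, on geometries optimised at B3LYP-D3(BJ)/def2-SVP. -1.5 kcal/mol: by so much this step's barrier moves from B3LYP-D3(BJ)/def2-SVP, 34.6 kcal/mol, to B3LYP-D3(BJ)/def2-TZVP, 33.1 kcal/mol. The class's own record, 83 steps computed alike: a median move of -1.6 kcal/mol, eight of ten from -2.1 kcal/mol to -1.2 kcal/mol: this step lies inside that span. A next step of this class computed alike: its barrier at B3LYP-D3(BJ)/def2-SVP plus the class's median, give or take 0.5 kcal/mol, is what to expect at B3LYP-D3(BJ)/def2-TZVP: it held in eight of ten or more of these steps. On this step itself 34.6 kcal/mol with the median added gives 33.0 kcal/mol, 0.1 kcal/mol from the 33.1 kcal/mol at B3LYP-D3(BJ)/def2-TZVP: within that allowance; taken as it is, the barrier at B3LYP-D3(BJ)/def2-SVP misses that at B3LYP-D3(BJ)/def2-TZVP by 1.5 kcal/mol; this step is itself among the 83 steps counted.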